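`COC(=O)c1ccc(/[N:7]=[C:9](\C)[N:6]=[N+:5]=[N-:1])cc1`

On N7 sits a benzene ring that carries a methyl ester at the para position, and on C9 sits a methyl group: `COC(=O)c1ccc(/[N:7]=[C:9](\C)[N:6]=[N+:5]=[N-:1])cc1>>COC(=O)c1ccc(-[n:7]2[c:9](C)[n:6][n:5][n:1]2)cc1`. The step drawn here, read from left to right, is an azide-tetrazole ring closure.

The left side is one open-chain molecule. N7 is doubly bonded to C9, and C9 carries a chain of three nitrogen atoms, N6, N5 and N1, with a formal plus charge on N5 and a formal minus charge on N1. N1 is the end of that chain, and on this side it has no bond to N7. The right side is also one molecule, an isomer of the left one, and it is drawn with no formal charges. It holds a five-membered ring of four nitrogen atoms and one carbon atom. The new bond is N7-N1, which joins the end of the chain to the nitrogen that bears the benzene ring and closes the ring. N7 has two bonded neighbours on the left and three on the right, while N1 has one on the left and two on the right. No bond breaks in the drawing. Written with alternating single and double bonds, the ring has N7-C9 and N6-N5 as the bonds that drop to single bonds. In the same drawing, C9-N6 rises to a double bond.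

Both reaction energies are taken between the reactant and the product, each at its lowest located minimum, the reactant side's energy being taken off the product side's; geometries, harmonic frequencies and energies are all computed at B3LYP-D3(BJ)/def2-SVP in the gas phase; the class is one in which one molecule becomes another. In electronic energy the reaction energy is -10.7 kcal/mol, with zero-point energy -9.1 kcal/mol: this step's correction comes to +1.6 kcal/mol. Zero-point energy is what vibrations hold even at absolute zero; the number of molecules stays the same, so no free motion is traded for vibration: the correction comes from vibrations that have grown stiffer or softer. Leaving the class aside and counting all 14,077 computed steps in which one molecule becomes another, none larger than 26 non-hydrogen atoms, the middle one of the corrections is 0.0 kcal/mol; four in five stay between -0.9 kcal/mol and +1.8 kcal/mol; where no class is known, nothing is added to the electronic reaction energy; keep a margin of 1.8 kcal/mol. Among 401 counted steps of this class the median correction is +1.0 kcal/mol; +0.9 kcal/mol to +1.7 kcal/mol holds four in five; the step told here stands inside that range. On a further step of the class the estimate of the reaction energy with zero-point energy is its electronic reaction energy plus 1.0 kcal/mol, give or take 0.7 kcal/mol (how far that range reaches from its median); what the margin covers is the correction's spread, not the error of a reaction energy. Here the rule by the count of molecules leaves -10.7 kcal/mol as it stands, and the calculation gives -9.1 kcal/mol: a gap of 1.6 kcal/mol, inside that rule's margin of 1.8 kcal/mol. Worked with the class's median, -10.7 kcal/mol plus 1.0 kcal/mol comes to -9.7 kcal/mol, 0.6 kcal/mol from the computed -9.1 kcal/mol, inside the class's margin of 0.7 kcal/mol; of the two the class's rule lands nearer.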